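`N[O:4][C:6](=O)[CH:8](N)[CH:9]=O`

The bonds change within a ring of four atoms at the saddle point: O4, C6, C8 and C9. In the reactant `N[O:4][C:6](=O)[CH:8](N)[CH:9]=O` three sides of that ring are already bonds: O4 is joined to C6, C6 to C8, and C8 to C9. The fourth side, between C9 and O4, is open.

What has to happen along these sides? The whole step is `N[O:4][C:6](=O)[CH:8](N)[CH:9]=O>>N[CH:8]=[C:6]=O.N[O:4][CH:9]=O`. C9-O4 forms, and that gives the aminooxy oxygen a new carbon partner, the formyl carbon. C8-C9 breaks, and C6-O4 breaks. In the drawn structures C8-C6 rises to a double bond. Two fragments leave: `N[CH:8]=[C:6]=O`, which keeps C8 and C6, and `N[O:4][CH:9]=O`, which carries O4 and C9.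

At which level were the structures found? The saddle point and the minima on both sides of it were optimised at B3LYP-D3(BJ)/def2-SVP in the gas phase. Each further level named below is an energy evaluation on those same structures.

Two things are open. How high is the climb to this four-membered ring of reacting atoms? And how does the number move when the level is changed while the structures stay as they are?

A convention is needed before any energy is named: barriers are counted from the minimum at the reactant end of the path; unless something else is named they are given in electronic energy, in the gas phase, at B3LYP-D3(BJ)/def2-SVP.

How high is the barrier, then, taking the levels one after another? For this migration of the formyl carbon from C8 to O4, keeping the structures of the saddle point and of the minima on both sides as B3LYP-D3(BJ)/def2-SVP gave them, the barrier in electronic energy above the minimum at the reactant end of the path in the gas phase is 59.4 kcal/mol at B3LYP-D3(BJ)/def2-SVP, 60.5 kcal/mol at B3LYP/def2-SVP and 63.6 kcal/mol at M06-2X/def2-TZVP.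

What do the two ends of the path differ by? At the level of the geometries the calculation gives a reaction energy in electronic energy between the minima at the two ends of the path at B3LYP-D3(BJ)/def2-SVP in the gas phase that comes to 25.1 kcal/mol. The second level yields a reaction energy in electronic energy between the minima at the two ends of the path at B3LYP/def2-SVP//B3LYP-D3(BJ)/def2-SVP in the gas phase that comes to 24.0 kcal/mol. From the third level comes a reaction energy in electronic energy between the minima at the two ends of the path at M06-2X/def2-TZVP//B3LYP-D3(BJ)/def2-SVP in the gas phase that comes to 26.3 kcal/mol.

What remains is the shift of the barrier against the level of the geometries. For this saddle point, in electronic energy in the gas phase, the change from B3LYP-D3(BJ)/def2-SVP to M06-2X/def2-TZVP//B3LYP-D3(BJ)/def2-SVP raises the barrier, counted from the minimum at the reactant end of the path, by 4.2 kcal/mol.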